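Which bonds are new and which are gone in the step `COc1ccccc1[C@@H:3]([CH3:4])[O:9][CH:7]=[O:2]>>COc1ccccc1[CH:3]=[CH2:4].[O:9]=[CH:7][OH:2]`, and what stands at the reacting atoms? The bonds change in a ring of six atoms: H4, C4, C3, O9, C7 and O2. As drawn, from left to right, this step is an ester pyrolysis (syn elimination of an acid from a carboxylic or carbonic ester). On the left stands one molecule, the formate ester of a secondary benzylic alcohol, whose aryl ring carries a methoxy group ortho to the side chain. On the right stand two molecules, ortho-methoxystyrene and formic acid. H4-O2 forms, and this new bond makes O2 the hydroxyl oxygen of the acid. H4-C4 breaks, and H4 is one of the three hydrogens of the methyl carbon C4. C3-O9 breaks, and this is the bond that parts the two product molecules. C4-C3 rises to a double bond, the vinyl group of the styrene, with C4 as its methylene end. O9-C7 rises to a double bond, which makes O9 the carbonyl oxygen of the acid. C7-O2 drops to a single bond. C3, the benzylic carbon, is a stereocentre on the left and an alkene carbon on the right. C7 bears a hydrogen, the formyl hydrogen of the ester. A single level serves throughout, B3LYP-D3(BJ)/def2-SVP in the gas phase, for geometries and harmonic frequencies too; both reaction energies are differences between the separate, relaxed molecules of the two sides, product side less reactant side; the class is one in which one molecule becomes two; free energies are for ideal gases at 298.15 K, each species at 1 atm. The electronic reaction energy of this step, 20.6 kcal/mol, becomes 6.0 kcal/mol in free energy: the correction amounts to -14.6 kcal/mol. One molecule ends as two, so vibration has turned into free motion: the entropy term alone comes to -12.4 kcal/mol; the rest of the correction, -2.2 kcal/mol, is zero-point energy and thermal enthalpy. Over 8,144 computed steps of every class in which one molecule becomes two (up to 24 non-hydrogen atoms), the median correction is -15.1 kcal/mol, four in five from -17.1 kcal/mol to -13.3 kcal/mol; for a similar step of a class not counted here: take 15.1 kcal/mol off its electronic reaction energy; margin 2.0 kcal/mol. The margin is too narrow for some kinds of splitting, though, which take off about 18 kcal/mol. Within the class, over 226 counted steps, the correction has its median at -14.9 kcal/mol; -15.9 kcal/mol to -14.0 kcal/mol holds four of five; the step told here stands inside that range. To estimate the reaction energy in free energy of a further step of this class, take 14.9 kcal/mol off its electronic reaction energy and allow 1.0 kcal/mol, as far as that range reaches from the median; what the margin covers is the correction's spread, not the error of a reaction energy. For this step the coarser estimate is 5.5 kcal/mol, the computed value 6.0 kcal/mol: 0.5 kcal/mol away, inside the coarser rule's margin of 2.0 kcal/mol. With the class known, 20.6 kcal/mol less 14.9 kcal/mol comes to 5.7 kcal/mol, which leaves 0.3 kcal/mol to the computed 6.0 kcal/mol, inside the class's margin of 1.0 kcal/mol; the nearer estimate is the class's.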